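`C[C:3](C)(c1ccncc1)[C:1](=[O:9])[N-:2][Cl:7]`

Let us start with what stands on the board. N2 carries the formal negative charge and the chlorine Cl7, and it is bonded to the carbonyl carbon C1, which holds O9. C1 is also bonded to C3, and C3 bears two methyl groups and a pyridine ring, so C3 has no hydrogen on it. We write the whole step out: `C[C:3](C)(c1ccncc1)[C:1](=[O:9])[N-:2][Cl:7]>>C[C:3](C)(c1ccncc1)[N:2]=[C:1]=[O:9].[Cl-:7]`. The step drawn here, read from left to right, is a Hofmann rearrangement of an N-haloamide anion to an isocyanate and a halide ion. Reading across from left to right, C3-N2 forms, C3-C1 breaks and N2-Cl7 breaks. C1-N2 rises to a double bond. On the right-hand side, N2 stands between C3 and C1, C1 still holds O9, and the chlorine has left as a free ion.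

Now, when one of us says "the barrier" of this step, which number is meant? How high is the saddle point in bare electronic energy? Where does it stand once we pass to other kinds of energy, and where at other levels on the same geometries? And where does the step end?

We fix our convention: here the level is ωB97M-V/def2-TZVP//B3LYP-D3(BJ)/ma-def2-SVP (with p functions on hydrogen) in a conductor-like polarizable continuum model of water, energies are told in electronic energy and a barrier is measured from the reactant at its lowest located minimum, save where something else is named; the geometries were optimised in that medium too. Our saddle point presents a barrier of 22.4 kcal/mol above the reactant at its lowest located minimum, in electronic energy at ωB97M-V/def2-TZVP//B3LYP-D3(BJ)/ma-def2-SVP (with p functions on hydrogen) in a conductor-like polarizable continuum model of water.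

Now we walk along the kinds of energy, one at a time, staying on this same saddle point. The zero-point term brings us to a barrier of 20.8 kcal/mol above the reactant at its lowest located minimum, in electronic energy with zero-point energy at ωB97M-V/def2-TZVP//B3LYP-D3(BJ)/ma-def2-SVP (with p functions on hydrogen) in a conductor-like polarizable continuum model of water. The enthalpy of activation is the heat content of the saddle point minus that of the reactant, with the vibrations included, at a chosen temperature and pressure. For our step we write down a barrier of 21.1 kcal/mol above the reactant at its lowest located minimum, in enthalpy at ωB97M-V/def2-TZVP//B3LYP-D3(BJ)/ma-def2-SVP (with p functions on hydrogen) in a conductor-like polarizable continuum model of water. Free energy is the next line on the board, and there we have a barrier of 20.2 kcal/mol above the reactant at its lowest located minimum, in free energy (harmonic, 1 atm) at ωB97M-V/def2-TZVP//B3LYP-D3(BJ)/ma-def2-SVP (with p functions on hydrogen) in a conductor-like polarizable continuum model of water. A separate treatment of the low modes gives a barrier of 20.3 kcal/mol above the reactant at its lowest located minimum, in free energy (low modes after Grimme, 1 atm) at ωB97M-V/def2-TZVP//B3LYP-D3(BJ)/ma-def2-SVP (with p functions on hydrogen) in a conductor-like polarizable continuum model of water. The standard state is the last thing we vary among the kinds of energy. The harmonic line then shows a barrier of 20.2 kcal/mol above the reactant at its lowest located minimum, in free energy (harmonic, 1 M) at ωB97M-V/def2-TZVP//B3LYP-D3(BJ)/ma-def2-SVP (with p functions on hydrogen) in a conductor-like polarizable continuum model of water. The low-mode line shows a barrier of 20.3 kcal/mol above the reactant at its lowest located minimum, in free energy (low modes after Grimme, 1 M) at ωB97M-V/def2-TZVP//B3LYP-D3(BJ)/ma-def2-SVP (with p functions on hydrogen) in a conductor-like polarizable continuum model of water.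

We keep the geometries fixed now and turn to the level of theory, the last column on our board. Level after level on the same structures (the saddle point and the minima on both sides, from B3LYP-D3(BJ)/ma-def2-SVP (with p functions on hydrogen)), the barrier in electronic energy above the reactant at its lowest located minimum in a conductor-like polarizable continuum model of water reads 13.7 kcal/mol at B3LYP-D3(BJ)/ma-def2-SVP (with p functions on hydrogen), 14.9 kcal/mol at B3LYP-D3(BJ)/def2-TZVP, 21.4 kcal/mol at ωB97X-D/def2-TZVP and 22.4 kcal/mol at ωB97M-V/def2-TZVP.

Where does the step lead, then? Our step comes with a reaction energy that comes to -40.3 kcal/mol between the minima at the two ends of the path, in electronic energy at ωB97M-V/def2-TZVP//B3LYP-D3(BJ)/ma-def2-SVP (with p functions on hydrogen) in a conductor-like polarizable continuum model of water. We also write down a reaction energy that comes to -48.0 kcal/mol between the minima at the two ends of the path, in electronic energy at B3LYP-D3(BJ)/ma-def2-SVP (with p functions on hydrogen) in a conductor-like polarizable continuum model of water.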